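What sits on the reacting atoms? The drawing has to answer that before anything else: `CC(=O)N1[CH2:3][CH:9]=[C:4](Cc2ccccc2)[CH2:1]1>>CC(=O)n1[cH:3][cH:9][c:4](Cc2ccccc2)[cH:1]1.[H][H]`. The ring of the reactant has five atoms, and one of them is a nitrogen carrying an acetyl group. C1 and C3 both stand next to that nitrogen. H1 leaves C1 and H3 leaves C3. C3 is joined to C9, C1 is joined to C4, and C9 and C4 share the double bond. The benzyl group sits on C4. H3-C3 and C1-H1 break, and H3-H1 forms.

As drawn, from left to right, this step is a loss of dihydrogen from a five-membered ring (a 1,4-elimination across the ring).

What could be said of the energy from this drawing alone? The forecaster expected a tight saddle point since two strong carbon-hydrogen bonds would be largely broken before the new bond had formed. It reasoned that the stabilization of the product would arrive at the end. The forecaster thought the benzyl group nearly neutral. The forecaster reasoned that the nitrogen-bearing ring would relax more easily at the saddle point than a purely carbocyclic one. The forecaster argued that the acetyl group would make the product a little less stabilized and would nudge the reaction energy upward. The forecaster judged the step to be uphill in electronic energy since two carbon-hydrogen stretches would be traded for one stretch of the new bond, but that reason is mistaken: a trade of stretches changes the zero-point energy, which electronic energy leaves out.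

A number means nothing until its terms are fixed. Unless something else is named, barriers are counted from the reactant at its lowest located minimum and given in electronic energy, in the gas phase, at ωB97M-V/def2-TZVP//B3LYP-D3(BJ)/def2-SVP. So how high is the saddle point? The calculation finds a barrier of 61.3 kcal/mol above the reactant at its lowest located minimum, in electronic energy at ωB97M-V/def2-TZVP//B3LYP-D3(BJ)/def2-SVP in the gas phase. The blind forecast of 48.0 kcal/mol for the barrier in electronic energy above the reactant at its lowest located minimum at ωB97M-V/def2-TZVP//B3LYP-D3(BJ)/def2-SVP in the gas phase was 13.3 kcal/mol too low.

Is that the one figure to quote? Zero-point energy is the first correction to test, and it brings a barrier of 56.1 kcal/mol above the reactant at its lowest located minimum, in electronic energy with zero-point energy at ωB97M-V/def2-TZVP//B3LYP-D3(BJ)/def2-SVP in the gas phase. The enthalpy of activation is the heat content of the saddle point minus that of the reactant, with zero-point and thermal energy counted in both. On that count the step shows a barrier of 55.7 kcal/mol above the reactant at its lowest located minimum, in enthalpy at ωB97M-V/def2-TZVP//B3LYP-D3(BJ)/def2-SVP in the gas phase. What about free energy? The step needs a barrier of 56.7 kcal/mol above the reactant at its lowest located minimum, in free energy (harmonic, 1 atm) at ωB97M-V/def2-TZVP//B3LYP-D3(BJ)/def2-SVP in the gas phase. The barrier, counted from the reactant at its lowest located minimum, falls by 4.6 kcal/mol when free energy (harmonic, 1 atm) takes the place of electronic energy at B3LYP-D3(BJ)/def2-SVP in the gas phase. Treating the low modes differently gives a barrier of 56.6 kcal/mol above the reactant at its lowest located minimum, in free energy (low modes after Grimme, 1 atm) at ωB97M-V/def2-TZVP//B3LYP-D3(BJ)/def2-SVP in the gas phase. Another standard state gives a barrier of 56.7 kcal/mol above the reactant at its lowest located minimum, in free energy (harmonic, 1 M) at ωB97M-V/def2-TZVP//B3LYP-D3(BJ)/def2-SVP in the gas phase. With both choices made, the calculation has a barrier of 56.6 kcal/mol above the reactant at its lowest located minimum, in free energy (low modes after Grimme, 1 M) at ωB97M-V/def2-TZVP//B3LYP-D3(BJ)/def2-SVP in the gas phase.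

How much hangs on the method? Level after level on the same structures (the saddle point and the minima on both sides, from B3LYP-D3(BJ)/def2-SVP), the barrier in electronic energy above the reactant at its lowest located minimum in the gas phase reads 58.5 kcal/mol at B3LYP-D3(BJ)/def2-SVP, 61.5 kcal/mol at B3LYP-D3(BJ)/6-31G(d), 59.4 kcal/mol at B3LYP-D3(BJ)/def2-TZVP, 58.1 kcal/mol at PBE0-D3(BJ)/def2-SVP and 61.3 kcal/mol at ωB97M-V/def2-TZVP. A sceptic then asks how each one stands against the level of the geometry. With B3LYP-D3(BJ)/def2-SVP as the reference, B3LYP-D3(BJ)/6-31G(d)//B3LYP-D3(BJ)/def2-SVP gives a barrier, counted from the reactant at its lowest located minimum, that is 3.0 kcal/mol higher, in electronic energy in the gas phase. Next, with B3LYP-D3(BJ)/def2-SVP as the reference, B3LYP-D3(BJ)/def2-TZVP//B3LYP-D3(BJ)/def2-SVP moves the barrier, counted from the reactant at its lowest located minimum, by no more than 0.9 kcal/mol, in electronic energy in the gas phase: the two values count as about the same. Then, with B3LYP-D3(BJ)/def2-SVP as the reference, PBE0-D3(BJ)/def2-SVP//B3LYP-D3(BJ)/def2-SVP moves the barrier, counted from the reactant at its lowest located minimum, by no more than 0.4 kcal/mol, in electronic energy in the gas phase: the two values count as about the same.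

Where does the step lead? The step shows a reaction energy that comes to 15.3 kcal/mol between the minima at the two ends of the path, in electronic energy at B3LYP-D3(BJ)/def2-SVP in the gas phase. It also shows a reaction energy that comes to 16.4 kcal/mol between the minima at the two ends of the path, in electronic energy at ωB97M-V/def2-TZVP//B3LYP-D3(BJ)/def2-SVP in the gas phase. The calculation has a reaction energy that comes to 17.8 kcal/mol between the separate, relaxed molecules of the two sides, in electronic energy at ωB97M-V/def2-TZVP//B3LYP-D3(BJ)/def2-SVP in the gas phase. The blind forecast of 14.0 kcal/mol for the reaction energy in electronic energy between the separate, relaxed molecules of the two sides at ωB97M-V/def2-TZVP//B3LYP-D3(BJ)/def2-SVP in the gas phase was 3.8 kcal/mol too low.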